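What happens when this ketene meets the fluorinated aldehyde, and how high is the barrier?

Take the groups on the reacting atoms as they stand in the drawing: `CC(C)[C:7]([C:8](C)=[O:4])=[C:1]=[O:9].FC(F)(F)[CH:3]=[O:10]>>CC(C)[C:7]1=[C:8](C)[O:4][C@@H:3](C(F)(F)F)[O:10][C:1]1=[O:9]`. In the left partner, C7 is the hub. It carries an isopropyl group, it is double-bonded to the ketene carbon C1, and it is single-bonded to the ketone carbon C8, which bears a methyl group and the oxygen O4. C1 has only two neighbours, C7 and its own oxygen O9, with a double bond to each. In the right partner, the carbonyl carbon C3 bears one hydrogen and a trifluoromethyl group, and O10 is its oxygen.

Now walk along the stretch O4, C8, C7, C1. It reads double bond, single bond, double bond, and its two ends are O4 and C1. The aldehyde offers two atoms, C3 and O10, joined by a double bond. Link the ends of the stretch to these two atoms and a ring of six members results: C7, C8, O4, C3, O10 and C1. Two new bonds form, O4-C3 and C1-O10. In the same step C8-C7 rises to a double bond, and O4-C8, C7-C1 and C3-O10 each drop to a single bond. In the product the isopropyl group is still on C7 and the methyl group still on C8. O9 remains a carbonyl oxygen on C1. C3 is bonded to both ring oxygens, so it carries two oxygens, a hydrogen and the trifluoromethyl group, and it is the one stereocentre as drawn. What remains is the height of the barrier on the way there.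

No structure was relaxed in a solvent: each number there rests on single points at the gas-phase geometries and is set against the gas phase; energies are electronic, at B3LYP-D3(BJ)/def2-SVP, the barrier counted from the complex of the two partners; 0.5 kcal/mol or less counts as about the same. The calculation finds a barrier of 5.4 kcal/mol in the gas phase. In acetonitrile the conductor-like model raises the barrier by 1.0 kcal/mol and SMD raises it by 0.7 kcal/mol. In toluene the conductor-like model raises the barrier by 0.6 kcal/mol and SMD raises it by 0.3 kcal/mol: the second counts as about the same as in the gas phase. In the conductor-like model the barrier comes out about the same in acetonitrile and in toluene: 0.4 kcal/mol apart. By charge is meant the IAO charge. The labelled atoms are C7, C8 and O4 of the acetyl side, the ketene carbon C1 with its oxygen O9, and C3 and O10 of the aldehyde; at them O4-C3 and C1-O10 form, C8-C7 rises to a double bond, and O4-C8, C7-C1 and C3-O10 each drop to a single bond. At the transition state the labelled atoms bear about as much charge, signs aside, as at the reactant end of the path. In every 100 steps computed alike whose labelled atoms bear about as much charge, signs aside, at the transition state, acetonitrile in the conductor-like model lowers the barrier in 47, raises it in 18 and leaves it about the same in 35: this step belongs to the 18 with the higher barrier; in SMD acetonitrile raises this step's barrier.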